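Reading `N#C/[CH:8]=[CH:3]/[O:4][CH2:2][CH:6]=[CH2:7]` from the cyano end: the cyano group sits on C8, and it is the one substituent on the reacting carbons apart from hydrogen and the ether oxygen. C8 carries one hydrogen and is double-bonded to C3. C3 carries one hydrogen and is bonded to O4. O4 links on to C2, a methylene carbon, and C2 is joined to C6, which carries one hydrogen. C6 is double-bonded to C7, a methylene end. So the reactant is an open-chain ether with six atoms in a row, C8, C3, O4, C2, C6, C7, and the cyano group hanging off one end of that row. There is no ring in the molecule as drawn.

What happens: the two ends of the row meet. C8-C7 forms a new bond and O4-C2 breaks. In the same step, C3-O4 rises to a double bond, C2-C6 rises to a double bond, C8-C3 drops to a single bond and C6-C7 drops to a single bond. At the saddle point the six reacting atoms form a ring, and that ring is a boat.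

The product is `N#C[C@H:8]([CH2:7][CH:6]=[CH2:2])[CH:3]=[O:4]`, open-chain again. C3 and O4 are now an aldehyde group, with C3 keeping its hydrogen. The cyano group stays on C8. C8 now holds four different groups: its hydrogen, the cyano group, the aldehyde carbon C3 and C7. So C8 is a stereocentre, drawn as one configuration. C7, the old methylene end, is now the methylene link of an allyl group, C6 keeps its hydrogen, and C2 is the new methylene end. The allyl unit has left oxygen and sits on carbon, attached through its other end.

A card of this reaction's class is counted over 54 reactions that we have computed ourselves, each with a path that joins its two ends; each is, as drawn, a Claisen-type [3,3]-sigmatropic rearrangement of an allyl vinyl or allyl aryl ether, sulfide or amine; all of them are computed here along the path that passes through a boat-shaped saddle point, start from a 1-substituted allyl vinyl ether, and vary in the (E) group on the end carbon of the vinyl part. The level is ωB97M-V/def2-TZVP//B3LYP-D3(BJ)/def2-SVP in the gas phase, the energies are electronic, and a barrier counts from the minimum at the reactant end of the path. The card's barriers have a median of 36.1 kcal/mol; eight of ten lie between 34.3 kcal/mol and 37.4 kcal/mol. As an estimate for a member left out, the median of the others has a mean absolute error of 0.9 kcal/mol; for 94% of the members it lies within two kcal/mol. This reaction's own estimate, made without it, is 36.0 kcal/mol. The calculation gives a barrier of 36.8 kcal/mol. Among the card's barriers this one lies inside the span that holds eight of ten. At 0.8 kcal/mol too low, the estimate's miss is about as large as the card's mean error of 0.9 kcal/mol. At the saddle point, for C8-C7 eight of ten of the card's reactions have 2.41 Å to 2.51 Å, the card estimates 2.45 Å, and the calculation gives 2.46 Å; for O4-C2 eight of ten of the card's reactions have 1.98 Å to 2.04 Å, the card estimates 2.01 Å, and the calculation gives 2.04 Å. By how far its bonds have changed, this is a central transition state.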